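In `C[Si](C)(C)[C:7]1=[CH:5][C:9](=O)[C@H:1]1C#N>>C[Si](C)(C)/[C:7]([CH:5]=[C:9]=O)=[CH:1]\C#N`, the reactant carries a trimethylsilyl group on C7 and a cyano group on C1, and a carbonyl group stands at C9, bonded to C1. The step drawn here, read from left to right, is an electrocyclic ring opening of a cyclobutenone to a vinylketene.

The reactant has a four-membered carbon ring made up of C7, C5, C9 and C1. C7 and C5 share the ring's carbon-carbon double bond. C7 bears the silyl group and no hydrogen, and C5 bears one hydrogen. C9 is the carbonyl carbon, joined within the ring to C5 and C1, with its oxygen outside the ring. C1 is the saturated ring carbon: it bears the cyano group and one hydrogen, is bonded to both C7 and C9, and is a stereocentre, drawn as one configuration. The silyl and cyano groups therefore sit on neighbouring ring atoms, and the cyano-bearing carbon is also the neighbour of the carbonyl carbon.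

One bond breaks: C9-C1 is lost, and the ring opens. No bond forms between atoms that were unbonded in the reactant. C9-C5 rises to a double bond. C7-C1 rises to a double bond. C5-C7 drops to a single bond.

The product is an open chain. C9 now bears its oxygen and C5 through two cumulated double bonds, and the new C7-C1 double bond is drawn with the silyl group on C7 and the cyano group on C1 cis to each other.

Geometries from B3LYP-D3(BJ)/def2-SVP; on them electronic energies in the gas phase, barriers from the minimum at the reactant end of the path. This step's barrier reads 18.8 kcal/mol at B3LYP/def2-SVP and 17.9 kcal/mol at B3LYP-D3(BJ)/def2-SVP, a move by -0.9 kcal/mol. Over 95 steps of the class, computed alike, that change has a median of -0.6 kcal/mol; its middle eight tenths run from -1.0 kcal/mol to -0.3 kcal/mol: this step lies inside that span. A next step of this class computed alike: its barrier at B3LYP/def2-SVP plus the class's median, give or take 0.4 kcal/mol, is what to expect at B3LYP-D3(BJ)/def2-SVP: it held in eight of ten or more of these steps. For this step too the sum came within the allowance: 18.2 kcal/mol, 0.3 kcal/mol from its barrier at B3LYP-D3(BJ)/def2-SVP; taken as it is, the barrier at B3LYP/def2-SVP misses that at B3LYP-D3(BJ)/def2-SVP by 0.9 kcal/mol; this step is one of the 95 steps counted.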